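Read the groups off the drawing: `C[N+:4](C)([CH2:9][C:1](CC#N)=[CH2:2])[O-:7]>>C[N:4](C)[O:7][CH2:2][C:1](CC#N)=[CH2:9]`. The step drawn here, read from left to right, is a [2,3]-Meisenheimer rearrangement of an allylic amine oxide. On the left, N4 holds two methyl groups, the oxygen O7 and the methylene carbon C9. N4 carries a formal plus charge and O7 a formal minus charge. C9 is joined to C1, a carbon of the alkene, and C1 also bears a cyanomethyl group, with the cyano group one carbon away from C1. The other alkene carbon, C2, is a terminal methylene. C2 and C9 carry hydrogens and no substituent of their own beyond the bonds in play. On the right stands a molecule with no formal charges: a dimethylamino group on oxygen, and that oxygen on an allylic carbon. Each side is one molecule, and the two have the same atoms. The new bond on the product side is C2-O7, which puts the oxygen on the carbon that was the terminal end of the alkene. The bond that is gone is C9-N4, which takes C9 off the nitrogen. C1-C9 rises to a double bond, and C2-C1 drops to a single bond. C9 is now the terminal methylene of the alkene, and C2 is the methylene that carries O7. Each reaction energy is the difference between the reactant and the product, each at its lowest located minimum: what the product side has, less what the reactant side has; the level is B3LYP-D3(BJ)/def2-SVP in the gas phase, for geometries and harmonic frequencies too; the class is one in which one molecule becomes another; free energies are for ideal gases at 298.15 K, each species at 1 atm; the entropy term of a correction is minus that temperature times the change of entropy, so a loss of entropy gives it a plus sign. In electronic energy the reaction energy is -13.6 kcal/mol, in free energy -15.2 kcal/mol: this step's correction comes to -1.6 kcal/mol. The entropy term, taken alone, is -1.4 kcal/mol: the number of molecules does not change, so translation stays and most of rotation too; the remaining -0.2 kcal/mol of the correction comes from zero-point energy and thermal enthalpy. Over 17,607 computed steps of every class in which one molecule becomes another (up to 26 non-hydrogen atoms), the median correction is +0.1 kcal/mol, four in five from -1.6 kcal/mol to +3.1 kcal/mol; a step of an unknown class can go by the rule by the count of molecules: its electronic reaction energy alone, with a margin of 3.0 kcal/mol. In this one class 91 steps are counted: median correction -1.8 kcal/mol, four fifths of them between -2.5 kcal/mol and -1.0 kcal/mol; this step's own correction lies inside that range. To estimate the reaction energy in free energy of a further step of this class, take 1.8 kcal/mol off its electronic reaction energy and allow a margin of 0.8 kcal/mol, the greatest distance from the median inside that range; at least four in five of the counted steps lie within it; neither margin says how accurate a reaction energy is at this level: each measures the spread of the correction. This step by the count of molecules: -13.6 kcal/mol unchanged, against -15.2 kcal/mol from the calculation, a gap of 1.6 kcal/mol, inside the count's margin of 3.0 kcal/mol. The class's rule, worked likewise: -13.6 kcal/mol less 1.8 kcal/mol gives -15.4 kcal/mol, and that lies 0.2 kcal/mol from the computed -15.2 kcal/mol, inside the class's margin of 0.8 kcal/mol; the nearer estimate is the class's.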